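Look at `CC(C)/[CH:6]=[S+:9]/[O-:1].CC(C)[C:2]#[CH:4]>>CC(C)[C@@H:6]1[S:9][O:1][CH:4]=[C:2]1C(C)C` and ask yourself: which bonds, by their labels, have to be made, and which broken? As drawn, from left to right, this step is a 1,3-dipolar cycloaddition of a sulfine (a thiocarbonyl oxide) to an alkyne. This sulfine has two forms, and this step starts from the one with the larger group on carbon across from the oxygen; its barrier and reaction energy count from that form alone. What must be made? C6-C2 forms and O1-C4 forms, two new bonds, each joining an end of the sulfine to an end of the alkyne. What must be broken? No pair of atoms comes apart as drawn; C6-S9 drops to a single bond, and C2-C4, a triple bond in the alkyne, is a double bond in the product. What sits at these atoms? In the sulfine, C6 carries one hydrogen and an isopropyl group and is double-bonded to S9, which has a positive formal charge and bears O1 with a negative formal charge. In the alkyne, the terminal carbon C4 carries a hydrogen, and C2 carries an isopropyl group of its own. And the product? You read a neutral five-membered ring, with the atoms C6, S9, O1, C4 and C2 in that order, and C6, bonded to hydrogen, isopropyl, S9 and C2, is drawn as a stereocentre of one configuration. Barriers are heights above the separated molecules; the geometries are those optimised in the gas phase, and a solvent model enters by single-point energies on them; all barriers rest on electronic energies from B3LYP-D3(BJ)/def2-SVP. In the gas phase this step's barrier is 12.6 kcal/mol; in a conductor-like polarizable continuum model of acetonitrile it is 15.3 kcal/mol: the change of medium shifts the barrier by +2.7 kcal/mol. Looking at all 695 counted steps of this class, the median shift of the barrier is +3.1 kcal/mol; eight of ten lie between +1.5 kcal/mol and +4.2 kcal/mol; this step, itself counted, lies within that span. Turning to a further step of this class, the class's rule gives that step's barrier in the conductor-like model of acetonitrile as the one in the gas phase plus 3.1 kcal/mol; the margin that goes with the estimate is 1.6 kcal/mol, the span's greatest distance from the median; the margin speaks of the shift alone and leaves open whether the continuum model is right; with 1.6 kcal/mol of margin on 3.1 kcal/mol, eight cases of ten share the sign of the shift, while its size runs from +1.5 kcal/mol to +4.2 kcal/mol. Carried out on this step, the rule gives 12.6 kcal/mol plus 3.1 kcal/mol, that is 15.7 kcal/mol, beside 15.3 kcal/mol computed in the conductor-like model of acetonitrile, a distance of 0.4 kcal/mol, inside the margin; had nothing been added, 2.7 kcal/mol would lie between the two. Oxidised sulfur needs a larger basis than def2-SVP. B3LYP-D3(BJ)/def2-SVP puts this step's gas-phase barrier too low: on the same geometries ωB97M-V/def2-TZVP gives 23.3 kcal/mol.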